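Start with what sits on the reacting atoms in `C[C@H:2](Cl)[C:5](=O)[N:9]=[N+:8]=[N-:6]>>C[C@H:2](Cl)[N:9]=[C:5]=O.[N:8]#[N:6]`. C2 carries a methyl group, a chlorine and one hydrogen, and its fourth bond goes to the carbonyl carbon C5, so C2 is a stereocentre. C5 holds its oxygen by a double bond and is joined on the other side to N9, the inner nitrogen of the azide group. Along that group the drawing runs N9, then N8 with a formal plus charge, then N6 with a formal minus charge. To a synthetic chemist this is an acyl azide with a chlorine on the carbon next to the carbonyl.

Now the right-hand side. There are two molecules: an isocyanate in which N9 stands between C2 and C5, and a nitrogen molecule built from N8 and N6. Walk through the bonds that have to change. C2-C5 breaks. C2-N9 forms, so the carbon with the methyl group and the chlorine has swapped its partner from carbon to nitrogen. N9-N8 breaks, and N8 and N6 leave as their own molecule. C5-N9 rises to a double bond, and N8-N6 rises to a triple bond. The carbon-oxygen double bond at C5 is drawn the same way on both sides, and so are the methyl group, the chlorine and the hydrogen on C2. The stereo mark at C2 is also written the same way on both sides, with N9 in the place that C5 held. The products carry no formal charges. No other reagent is drawn: one molecule goes in and two come out.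

How high is the barrier to this shift? Energies are electronic, at B3LYP-D3(BJ)/def2-SVP; the barrier is counted from the minimum at the reactant end of the path; each number in a solvent rests on single points at the gas-phase geometries and is set against the gas phase; 0.5 kcal/mol or less counts as about the same. The calculation gives this step a barrier of 36.2 kcal/mol in the gas phase. Acetonitrile lowers the barrier by 1.2 kcal/mol in the conductor-like model and lowers it by 0.5 kcal/mol in SMD: the second counts as about the same as in the gas phase. Toluene lowers the barrier by 0.6 kcal/mol in the conductor-like model and lowers it by 0.1 kcal/mol in SMD: the second counts as about the same as in the gas phase. Of the two solvents in the conductor-like model, acetonitrile gives the lower barrier, by 0.6 kcal/mol. By charge is meant the IAO charge. The labelled atoms are C2, the carbonyl carbon C5 and the azide nitrogens N9, N8 and N6, and the bonds that change at them are C2-N9, C2-C5, N9-N8, C5-N9 and N8-N6. At the transition state the labelled atoms bear 0.37 e less charge, signs aside, than at the reactant end of the path. In every 100 steps computed alike whose labelled atoms bear over 0.10 e less charge, signs aside, at the transition state, acetonitrile in the conductor-like model lowers the barrier in 31, raises it in 34 and leaves it about the same in 35: this step belongs to the 31 with the lower barrier; in SMD acetonitrile leaves this step's barrier about the same. B3LYP-D3(BJ)/def2-SVP puts this step's gas-phase barrier too high: on the same geometries ωB97M-V/def2-TZVP gives 27.8 kcal/mol.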